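`C[N:6]1[CH2:7][C@@:1](C)(c2ccoc2)[C:9]1=O`

C1 carries a methyl group and a furan ring, and it is bonded to the methylene carbon C7 and to the carbonyl carbon C9. N6 carries a methyl group of its own and is bonded to C7 and C9. The molecule holds a four-membered ring.

What becomes of that ring? The step as drawn is `C[N:6]1[CH2:7][C@@:1](C)(c2ccoc2)[C:9]1=O>>C[N:6]=[C:9]=O.C[C:1](c1ccoc1)=[CH2:7]`. C1-C9 breaks and C7-N6 breaks. C1-C7 rises to a double bond, and N6-C9 rises to a double bond. The methyl group on N6 stays on that atom, and the methyl group and furan ring stay on C1.

As drawn, from left to right, this step is a [2+2] cycloreversion of a beta-lactam to an alkene and an isocyanate.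

How high is the barrier to this step, from which starting point is it counted, and what do other levels make of it? Each question takes its turn here.

The setting, unless another is named: electronic energy, ωB97M-V/def2-TZVP//B3LYP-D3(BJ)/def2-SVP, the gas phase, with a barrier measured from the reactant at its lowest located minimum. For this saddle point the calculation finds a 59.0 kcal/mol barrier at ωB97M-V/def2-TZVP//B3LYP-D3(BJ)/def2-SVP in the gas phase, in electronic energy, above the reactant at its lowest located minimum.

Does the number depend on where the count starts? The path has a minimum of its own at its reactant end, a starting point apart from the one just used. Counted from there, the same saddle point has a 58.3 kcal/mol barrier at ωB97M-V/def2-TZVP//B3LYP-D3(BJ)/def2-SVP in the gas phase, in electronic energy, above the minimum at the reactant end of the path.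

What do other levels give for the same structures? Keeping the structures of the saddle point and of the minima on both sides as B3LYP-D3(BJ)/def2-SVP gave them, the barrier in electronic energy above the reactant at its lowest located minimum in the gas phase is 56.6 kcal/mol at B3LYP-D3(BJ)/def2-SVP, 58.7 kcal/mol at M06-2X/6-311+G(d,p), 58.5 kcal/mol at M06-2X/def2-TZVP, 61.0 kcal/mol at ωB97X-D/6-311+G(d,p) and 59.0 kcal/mol at ωB97M-V/def2-TZVP.

How far does each stand from the level that produced the geometries? Taking them one at a time, set against B3LYP-D3(BJ)/def2-SVP, M06-2X/6-311+G(d,p)//B3LYP-D3(BJ)/def2-SVP raises the barrier, counted from the reactant at its lowest located minimum, by 2.1 kcal/mol; both barriers are in electronic energy in the gas phase. In the same way, set against B3LYP-D3(BJ)/def2-SVP, M06-2X/def2-TZVP//B3LYP-D3(BJ)/def2-SVP raises the barrier, counted from the reactant at its lowest located minimum, by 1.9 kcal/mol; both barriers are in electronic energy in the gas phase. Third, set against B3LYP-D3(BJ)/def2-SVP, ωB97X-D/6-311+G(d,p)//B3LYP-D3(BJ)/def2-SVP raises the barrier, counted from the reactant at its lowest located minimum, by 4.4 kcal/mol; both barriers are in electronic energy in the gas phase.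

Where does the step lead? It ends at the isocyanate `CN=C=O` and the alkene `C=C(C)c1ccoc1`. The step has a reaction energy of 9.6 kcal/mol at ωB97M-V/def2-TZVP//B3LYP-D3(BJ)/def2-SVP in the gas phase, in electronic energy, between the minima at the two ends of the path. It also shows a reaction energy of 6.6 kcal/mol at B3LYP-D3(BJ)/def2-SVP in the gas phase, in electronic energy, between the minima at the two ends of the path.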